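How high is the barrier when this fluorinated ring gives up carbon dioxide, and how far have the breaking bonds come at the top?

Let us begin with what the forecaster could see, and what it could not. It had the drawing of the reaction and the list of bonds that change, and it lacked every number of the calculation. Here is the drawing, with labels on the reacting atoms: `O=[C:3]1[CH2:8][CH:6]=[C:2](F)[C@@H:4](c2ccccc2)[O:7]1>>O=[C:3]=[O:7].F/[C:2]([CH:6]=[CH2:8])=[CH:4]\c1ccccc1`. The step drawn here, read from left to right, is a retro-hetero-Diels-Alder loss of carbon dioxide from a 3,6-dihydro-2-pyranone to a diene.

Read the left side atom by atom. The ring has six atoms: the carbonyl carbon C3, the methylene carbon C8, then C6, C2, C4 and the ring oxygen O7. C6 and C2 share the ring double bond. Fluorine sits on C2, and the phenyl group sits on C4. On the right stand carbon dioxide, made from C3, its carbonyl oxygen and O7, and a diene running C8, C6, C2, C4, with the phenyl group at its far end. So C8-C3 and C4-O7 break in the same step. C8-C6 rises to a double bond. C2-C4 rises to a double bond. O7-C3 rises to a double bond. C6-C2 drops to a single bond.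

The forecaster assumed that the electrons would reorganize through the ring double bond. It reasoned that stretching two strong sigma bonds would be the main cost of the step. It thought the phenyl group on C4 would ease that cost through benzylic assistance. It expected conjugation of the product diene with that phenyl group to ease it further. It reasoned that the gain in entropy would trim the free energy barrier again. The forecaster pictured the carbon-carbon bond C8-C3 stretched somewhat beyond the carbon-oxygen bond C4-O7. From those two lengths it inferred that the transition state would sit roughly midway between reactant and separated products.

Now to the calculation. One convention comes before any energy: barriers are counted from the reactant at its lowest located minimum; unless something else is named they are given in free energy (harmonic, 1 atm), in the gas phase, at ωB97M-V/def2-TZVP//B3LYP-D3(BJ)/def2-SVP. Across the whole step stands a -17.0 kcal/mol reaction energy in free energy (harmonic, 1 atm) between the separate, relaxed molecules of the two sides at ωB97M-V/def2-TZVP//B3LYP-D3(BJ)/def2-SVP in the gas phase. How high is the climb between those two ends? Keeping the structures of the saddle point and of the minima on both sides as B3LYP-D3(BJ)/def2-SVP gave them, the barrier in free energy (harmonic, 1 atm) above the reactant at its lowest located minimum in the gas phase is 31.2 kcal/mol at B3LYP-D3(BJ)/def2-SVP, 29.8 kcal/mol at B3LYP-D3(BJ)/6-31G(d), 39.4 kcal/mol at M06-2X/6-311+G(d,p), 36.9 kcal/mol at ωB97X-D/def2-TZVP and 39.0 kcal/mol at ωB97M-V/def2-TZVP. The blind forecast of 32.0 kcal/mol for the barrier in free energy (harmonic, 1 atm) above the reactant at its lowest located minimum at ωB97M-V/def2-TZVP//B3LYP-D3(BJ)/def2-SVP in the gas phase was 7.0 kcal/mol too low.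

Next comes the geometry, bond by bond, and the carbon-carbon bond is the place to start. The calculation has a C8-C3 distance of 1.52 Å at the reactant end of the path and a C8-C3 distance of 1.69 Å at the transition state. The forecast of 2.25 Å for C8-C3 was 0.56 Å too long.

Then the carbon-oxygen bond. Along the same path come a C4-O7 distance of 1.43 Å at the reactant end of the path and a C4-O7 distance of 2.21 Å at the transition state. The forecast of 2.10 Å for C4-O7 was 0.11 Å too short, which counts as a hit.

Lengths alone leave open how far each bond has really changed, and the electrons can answer that. For this question, by bond order is meant the Wiberg bond order in the IAO basis, by charge the IAO charge, at B3LYP-D3(BJ)/def2-SVP. The two breaking bonds carry a C8-C3 bond order of 0.70 at the transition state and a C4-O7 bond order of 0.27. The remaining ring bonds show a C8-C6 bond order of 1.21, a C2-C4 bond order of 1.30 and an O7-C3 bond order of 1.46. Beside them stands a C6-C2 bond order of 1.50. Along the path the bonds change in one stage, and along the path C4-O7 changes before C8-C3. In numbers, C8-C3 stands at 27% of its change in bond order at the transition state, and C4-O7 stands at 71% of its change in bond order. The two breaking bonds have made 49% of their change in bond order on average. The blind forecast that the transition state would be central holds: this is a central transition state.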